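Here is today's case, with the reacting atoms labelled: `C[C:9]([C:4](=O)O)=[CH2:7].CC[C:6]#[N:3]>>C[C:9]#[CH:7].CC/[C:6](=[N:3]/[H])[C:4](=O)O`. Begin with what sits on the reacting atoms, reading the left side. C9 carries a methyl group and the carboxyl carbon C4, and it is doubly bonded to C7. That C7 is a methylene end, and one of its two hydrogens is H7. In the second molecule, the nitrile, C6 carries an ethyl group and is triply bonded to N3. Now read the right side. C9 still has its methyl group and is triply bonded to C7, which keeps one hydrogen: that molecule is propyne. C6 still has its ethyl group and now holds the carboxyl group as well, while N3 holds the former H7.

So what has to change? C6-C4 forms, N3-H7 forms, C4-C9 breaks and C7-H7 breaks. C9-C7 is drawn double on the left and triple on the right; C6-N3 is drawn triple on the left and double on the right. You can see that one carboxyl group and one hydrogen pass from the alkene to the nitrile. At the transition state the reacting atoms form a ring of six atoms: walk round it and you pass H7, C7, C9, C4, C6 and N3.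

What would somebody say who sees only these drawings? The forecaster reasoned that a strong vinylic carbon-hydrogen bond and a carbon-carbon single bond would both have to go. The forecaster argued that the carboxyl carbon would be a poor attacker of the nitrile carbon. The forecaster expected the step to be uphill, since an alkyne should be less stable than an alkene. The forecaster concluded that the barrier should lie above those of ordinary pericyclic hydrogen transfers.

And the sequence? The forecaster reasoned that a hydrogen would move more easily than a carbon group. It expected C7-H7 to change before C6-C4, with the heavy-atom migration finishing afterwards. The forecaster inferred that the path would run in two stages. The forecaster judged that the transition state would be late, since the step should be uphill and the product bonds would have to be well developed.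

Now let us follow the path itself. Barriers are counted from the complex of the two partners; unless something else is named they are given in electronic energy, in the gas phase, at B3LYP-D3(BJ)/def2-SVP. By bond order is meant the Wiberg bond order in the IAO basis. You have four bonds to watch, two forming and two breaking. Begin near the start of the stretch where they change. 1% into the stretch of the path in which the bonds change, the electronic energy at B3LYP-D3(BJ)/def2-SVP in the gas phase stands at 36.2 kcal/mol above the complex of the two partners; C6-C4 is 2.33 Å long (bond order 0.06), N3-H7 is 1.83 Å long (0.05), C4-C9 is 1.51 Å long (0.95), C7-H7 is 1.08 Å long (0.89).

Now move on along the path and read the same four bonds again. Compare each with the values you have just seen, one bond at a time. 51% into that stretch the energy stands at 84.8 kcal/mol; C6-C4 is 1.68 Å long (bond order 0.68), N3-H7 is 1.21 Å long (0.52), C4-C9 is 1.72 Å long (0.67), C7-H7 is 1.33 Å long (0.40). At 51% of that stretch the path is not yet at its end: the energy there lies 50.8 kcal/mol above the minimum at the product end of the path. The calculation gives a reaction energy in electronic energy between the minima at the two ends of the path at B3LYP-D3(BJ)/def2-SVP in the gas phase that comes to 34.0 kcal/mol.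

How high is the summit of this path? The saddle point carries an 85.3 kcal/mol barrier in electronic energy above the complex of the two partners at B3LYP-D3(BJ)/def2-SVP in the gas phase. Beside it stands a 93.9 kcal/mol barrier in electronic energy above the complex of the two partners at ωB97M-V/def2-TZVP//B3LYP-D3(BJ)/def2-SVP in the gas phase. On the height of the climb, the blind forecast of 62.0 kcal/mol for the barrier in electronic energy above the complex of the two partners at B3LYP-D3(BJ)/def2-SVP in the gas phase was 23.3 kcal/mol too low.

Where on the path does this saddle point sit? The transition state lies at 54% of the stretch of the path in which the bonds change. The blind forecast that the transition state would be late holds: judged by how far the bond changes have come, the transition state is late.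

Do the bonds change together or one after the other? Take the two carbon-carbon bonds at the carboxyl carbon. Along the path C4-C9 lags behind C6-C4. In numbers, C6-C4 reaches half of its change at 40% of the stretch of the path in which the bonds change, and C4-C9 reaches half of its change at 60% of that stretch. Now take the two bonds to the travelling hydrogen. N3-H7 reaches half of its change at 49% of that stretch, and C7-H7 reaches half of its change at 49% of that stretch. Concerning the sequence of hydrogen and carbon, the blind forecast that C7-H7 would change before C6-C4 along the path has the numbers leaning against it: they put C6-C4 ahead, though not by enough on every measure for a firm call.

And the shape of the whole path? The forecast that the path would run in two stages does not hold: the path has a single stage.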